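What catches the eye on seeing `CO[C:8]1=[C:2](Br)[C@@H:6]2CC[C@H:5]1[C:9]2=[O:1]>>CO[C:8]1=[CH:5]CC[CH:6]=[C:2]1Br.[C-:9]#[O+:1]` is the one-carbon bridge: C9, carrying O1 as a carbonyl group, is bonded to both C5 and C6. The step drawn here, read from left to right, is a cheletropic loss of carbon monoxide from a cyclic ketone to a diene. Read off the drawing, the reactant is a bicyclic ketone with three bridges between the bridgeheads C5 and C6: the carbonyl carbon C9, an alkene bridge through C8 and C2, and a saturated bridge of two methylene groups. C8 bears the methoxy group and is bonded to C5, while C2 bears the bromine and is bonded to C6. The right-hand side of the drawing holds a six-membered ring and carbon monoxide. C6-C9 and C5-C9 break, C6-C2 and C8-C5 each rise to a double bond, C9-O1 rises to a triple bond, and C2-C8 drops to a single bond.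

The forecaster reasoned that C9 would detach from C5 and C6 at once. It pictured electron density flowing from the alkene into the two new double bonds of the diene. The forecaster concluded that breaking two carbon-carbon sigma bonds would still cost energy. It expected the methoxy group on C8 to raise the energy of the alkene slightly and to ease the electron shift. It expected the bromine on C2 to be mildly withdrawing, and it reasoned that the two substituents would largely offset each other. The barrier should therefore stay close to the estimate for the unsubstituted framework. The two breaking bonds should stretch unequally. The forecaster reasoned that the methoxy group could support positive or radical character at C5 (probably a mistake, since the group sits on the middle carbon of the allyl unit C5-C8-C2, where it gives little help by resonance), and on that premise it expected C5-C9 to be longer than C6-C9 at the transition state. Both bonds would be stretched at that point, and neither would be broken. The transition state should be central, with the bridgeheads still pyramidal.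

How high is the pass over this bridge? What follows is electronic energy at ωB97M-V/def2-TZVP on geometries from B3LYP-D3(BJ)/def2-SVP in the gas phase wherever nothing else is named, with each barrier counted from the reactant at its lowest located minimum. For the overall change the calculation gives a reaction energy in electronic energy between the separate, relaxed molecules of the two sides at ωB97M-V/def2-TZVP//B3LYP-D3(BJ)/def2-SVP in the gas phase that comes to 6.0 kcal/mol. The climb itself comes out as a 37.7 kcal/mol barrier in electronic energy above the reactant at its lowest located minimum at ωB97M-V/def2-TZVP//B3LYP-D3(BJ)/def2-SVP in the gas phase. The blind forecast of 30.0 kcal/mol for the barrier in electronic energy above the reactant at its lowest located minimum at ωB97M-V/def2-TZVP//B3LYP-D3(BJ)/def2-SVP in the gas phase lies 7.7 kcal/mol under the calculated value.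

The geometry comes next. The bridge bonds begin with C6-C9 measuring 1.54 Å at the reactant end of the path and C5-C9 measuring 1.55 Å. The optimised saddle point has C6-C9 measuring 2.02 Å at the transition state. The forecast of 2.10 Å for C6-C9 is 0.08 Å longer than the calculated value and counts as a hit. The second bridge bond shows C5-C9 measuring 2.15 Å. The forecast of 2.25 Å for C5-C9 is 0.10 Å longer than the calculated value and counts as a hit. C5-C9 at the transition state, 2.15 Å, is longer than C6-C9, 2.02 Å.

How much bonding remains in the bridge? Bond orders are Wiberg bond orders in the IAO basis and charges are IAO charges, at B3LYP-D3(BJ)/def2-SVP. The saddle point carries a C6-C9 bond order of 0.44 at the transition state and a C5-C9 bond order of 0.37. The bond order of C5-C9 at the transition state, 0.37, is smaller than that of C6-C9, 0.44. Within the ring, the same structure shows a C6-C2 bond order of 1.35 at the transition state, a C8-C5 bond order of 1.34 and a C2-C8 bond order of 1.30. The departing carbonyl unit has a C9-O1 bond order of 2.21. The bridge carbon appears as C9 with a charge of 0.40 e at the reactant end of the path and then as C9 with a charge of 0.18 e at the transition state.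

How far has each breaking bond come? C6-C9 has covered 52% of the way to its product bond order, and C5-C9 has covered 60% of the way to its product bond order. On average the two breaking bonds stand at 56% of their change in bond order. The path runs in one stage. The blind forecast that the transition state would be central holds: the transition state is central.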